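We want the bonds that are made and broken in `COC(=O)[C:2]1=[C:8](c2ccccc2)[CH2:5][S:3](=O)(=O)[CH2:9]1>>COC(=O)[C:2]([C:8](c1ccccc1)=[CH2:5])=[CH2:9].O=[S:3]=O` up on the board. C5-S3 and C9-S3 break, and S3 leaves with both of its oxygen atoms. C5-C8 rises to a double bond, C2-C9 rises to a double bond, and C8-C2 drops to a single bond. In the drawing, C5 and C9 are the two methylene ends of a five-membered ring, both bonded to S3, while C2 carries the ester group and C8 carries the phenyl group. The step drawn here, read from left to right, is a cheletropic loss of sulfur dioxide from a 3-sulfolene to a diene.

We have the saddle point and the minima on both sides optimised at B3LYP-D3(BJ)/def2-SVP, and every other level is a single point on those geometries. How high is the barrier at the geometry's own level? What do the single points give for it? And what do they give for the reaction energy? The level is B3LYP-D3(BJ)/def2-SVP in the gas phase and the energies are given in electronic energy, unless something else is named; a barrier is counted from the reactant at its lowest located minimum.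

We begin with the geometry's own level, which returns a barrier in electronic energy above the reactant at its lowest located minimum at B3LYP-D3(BJ)/def2-SVP in the gas phase that comes to 19.9 kcal/mol. Our first single point brings a barrier in electronic energy above the reactant at its lowest located minimum at B3LYP/6-31G(d)//B3LYP-D3(BJ)/def2-SVP in the gas phase that comes to 24.7 kcal/mol. The second one brings a barrier in electronic energy above the reactant at its lowest located minimum at M06-2X/6-31G(d)//B3LYP-D3(BJ)/def2-SVP in the gas phase that comes to 30.0 kcal/mol. We write the third beside it, with a barrier in electronic energy above the reactant at its lowest located minimum at ωB97M-V/def2-TZVP//B3LYP-D3(BJ)/def2-SVP in the gas phase that comes to 33.3 kcal/mol. The fourth gives a barrier in electronic energy above the reactant at its lowest located minimum at ωB97X-D/def2-TZVP//B3LYP-D3(BJ)/def2-SVP in the gas phase that comes to 34.3 kcal/mol.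

Now we turn to the far side of the step, where `C=C(C(=C)c1ccccc1)C(=O)OC` and `O=S=O` stand apart. The geometry's own level returns a reaction energy of 9.0 kcal/mol in electronic energy between the separate, relaxed molecules of the two sides at B3LYP-D3(BJ)/def2-SVP in the gas phase. Our first single point brings a reaction energy of 6.7 kcal/mol in electronic energy between the separate, relaxed molecules of the two sides at B3LYP/6-31G(d)//B3LYP-D3(BJ)/def2-SVP in the gas phase. The second one brings a reaction energy of 15.9 kcal/mol in electronic energy between the separate, relaxed molecules of the two sides at M06-2X/6-31G(d)//B3LYP-D3(BJ)/def2-SVP in the gas phase. The third has a reaction energy of 17.2 kcal/mol in electronic energy between the separate, relaxed molecules of the two sides at ωB97M-V/def2-TZVP//B3LYP-D3(BJ)/def2-SVP in the gas phase. The fourth gives a reaction energy of 17.8 kcal/mol in electronic energy between the separate, relaxed molecules of the two sides at ωB97X-D/def2-TZVP//B3LYP-D3(BJ)/def2-SVP in the gas phase.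

Back at the saddle point, we can now write down the shift for each single point, in the same order as before. For the first, in electronic energy in the gas phase, the change from B3LYP-D3(BJ)/def2-SVP to B3LYP/6-31G(d)//B3LYP-D3(BJ)/def2-SVP raises the barrier, counted from the reactant at its lowest located minimum, by 4.8 kcal/mol. For the second, in electronic energy in the gas phase, the change from B3LYP-D3(BJ)/def2-SVP to M06-2X/6-31G(d)//B3LYP-D3(BJ)/def2-SVP raises the barrier, counted from the reactant at its lowest located minimum, by 10.0 kcal/mol. For the third, in electronic energy in the gas phase, the change from B3LYP-D3(BJ)/def2-SVP to ωB97M-V/def2-TZVP//B3LYP-D3(BJ)/def2-SVP raises the barrier, counted from the reactant at its lowest located minimum, by 13.3 kcal/mol. For the fourth, in electronic energy in the gas phase, the change from B3LYP-D3(BJ)/def2-SVP to ωB97X-D/def2-TZVP//B3LYP-D3(BJ)/def2-SVP raises the barrier, counted from the reactant at its lowest located minimum, by 14.4 kcal/mol.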